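`c1(c(Cl)ccc(Nc2n[n:5][c:3](-[c:4]3[cH:2]ccc4cnc[cH:6][c:1]34)[c:7]3c2cccc3)c1)C(F)(F)F`
`c1[c:10]2c(cc[cH:12][c:11]2-[n:14]2[c:9]([S:15][C@H](C)C(O)=O)nc3cccn[c:8]23)ccc1`
`c12ccc(-c3cc4c(cc3)[nH]cc4)c[c:22]1[c:19]([n:18]cn2)-[n:21]1[c:20]2[cH:17]cccc2c[cH:16]1`

A: Look at the bond that turns: C4-C3 in `c1(c(Cl)ccc(Nc2n[n:5][c:3](-[c:4]3[cH:2]ccc4cnc[cH:6][c:1]34)[c:7]3c2cccc3)c1)C(F)(F)F`, case A. It links an isoquinoline, through C4 on its carbon ring, to C3 of a phthalazine. The far carbon of that phthalazine carries an amino bridge to a benzene ring bearing chlorine and trifluoromethyl groups.

B: What gave the geometries?

A: The origin of energies and structures is OrbMol v2, which is a neural network potential.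

B: And what flanks that bond?

A: Next to the axis of case A, C7 belongs to a fused ring, N5 is bare, C1 belongs to a fused ring and C2 bears a hydrogen. The nitrogen of the isoquinoline lies in the ring that holds H6, and N5 has a second nitrogen as its neighbour.

B: What does the motion look like?

A: In each the step is a rotation around the bond linking two aromatic rings, through the flat form. In the flat form of case A C1 lines up with N5, and C2 with C7. At the outset the twist of one ring against the other of case A is about 65°, at the top 11°, at the finish about 65°.

B: My turn: N14-C11 in `c1[c:10]2c(cc[cH:12][c:11]2-[n:14]2[c:9]([S:15][C@H](C)C(O)=O)nc3cccn[c:8]23)ccc1`, case B. A naphthalene sits on the nitrogen of an imidazole, and that imidazole is fused to a pyridine. S15 links C9 to a carbon carrying a methyl group and a carboxylic acid. Of the four atoms beside the axis of case B, C9 bears a sulfur substituent, C8 belongs to a fused ring, C10 belongs to a fused ring and C12 bears a hydrogen. The pyridine nitrogen is bonded to C8. Going through the plane brings C9 of case B past C12 and C8 past C10. The twist of one ring against the other of case B goes from about 75° at the outset to 5° at the top and to about 80° at the finish.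

A: Last comes N21-C19 in `c12ccc(-c3cc4c(cc3)[nH]cc4)c[c:22]1[c:19]([n:18]cn2)-[n:21]1[c:20]2[cH:17]cccc2c[cH:16]1`, case C. The nitrogen of an indole is tied to a quinazoline, and the benzene ring of the quinazoline holds another indole, attached through its own benzene ring. Of the four atoms beside the axis of case C, C20 belongs to a fused ring, C16 bears a hydrogen, C22 belongs to a fused ring and N18 is bare. H17 sits on the benzene ring of the turning indole, on the carbon bonded to C20. Going through the plane brings C20 of case C past N18 and C16 past C22. At the outset the twist of one ring against the other of case C is about 40°, at the top 3°, at the finish about 40°.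

B: How do the barriers rank?

A: Gas-phase electronic energy is meant, counted from the starting minimum. The calculation gave a 7.1 kcal/mol barrier for case C and a 15.9 kcal/mol barrier for case A. It then gave a barrier of 26.8 kcal/mol for case B. One starting conformer of each molecule was followed. The order reads straight from those values. Ranked by rising barrier: case C, case A, case B.

B: How do start and end compare?

A: The end minus the start of case A is 0.1 kcal/mol, too little to call one the lower. The end of case B lies at 0.1 kcal/mol against the start, which counts as level. The end minus the start of case C comes to 0.1 kcal/mol, and the two count as level.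

B: Which contacts stand out at the top?

A: At the top, where C1 of case A meets N5, H6···N5 is down to 2.10 Å. Where C9 of case B passes C12, S15···H12 closes to 2.16 Å at the top. On the edge where C20 of case C faces N18, the closest contact at the top is H17···N18 at 2.23 Å.

B: What was the calculation trained on?

A: The potential approximates ωB97M-V with def2-TZVPD.

B: What about other routes across?

A: One transition state was located per molecule, and more may exist.

B: And the distant groups, the acid chain and the outer rings?

A: These molecules differ in more than the groups next to the axis.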